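`c1ccc([N-:6][N+:1]#[CH:7])cc1.C[CH:3]=[CH2:9]>>C[C@H:3]1[CH:7]=[N:1][N:6](c2ccccc2)[CH2:9]1`

`c1ccc([N-:6][N+:1]#[CH:7])cc1.N#CC[CH:3]=[CH2:9]>>N#CC[C@H:3]1[CH:7]=[N:1][N:6](c2ccccc2)[CH2:9]1`

Read from left to right, both reactions drawn here are of one class: each is a 1,3-dipolar cycloaddition of a nitrile imine to an alkene.

The methyl member and the cyanomethyl member share one reactant, a chain of three atoms, C7, N1 and N6, with a hydrogen on C7 and a phenyl ring on N6. As drawn, N1 carries a formal positive charge and N6 a formal negative charge. The other reactant in each case is a terminal alkene, with C3 and C9 joined by a double bond and C9 a methylene end. Two bonds form in both reactions, C7-C3 and N6-C9, and they close a ring of five atoms: C3, C7, N1, N6 and C9. The drawing shows no bond broken outright. The double bond C3-C9 drops to a single bond, and the triple bond C7-N1 drops to a double bond. One group differs. C3 bears a methyl group in the methyl member and a cyanomethyl group in the cyanomethyl member, where a methylene carbon stands between C3 and the cyano group. The varied group thus sits directly on an atom that gains a bond. Each product is a neutral ring with the phenyl ring on N6 and the varied group on C3, a stereocentre.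

Both members' barriers are counted from the separated molecules; which barrier is the lower is said only for gaps over 1.0 kcal/mol; the energies at both levels rest on the geometries optimised at B3LYP-D3(BJ)/def2-SVP; the kind of energy and the medium stay the same throughout: electronic energy, in the gas phase. The methyl member comes to a barrier of 4.6 kcal/mol at B3LYP-D3(BJ)/def2-SVP, the cyanomethyl member to one of 2.4 kcal/mol; between the two lies a gap of 2.2 kcal/mol, the cyanomethyl member being the lower. At B3LYP-D3(BJ)/def2-TZVP the calculation gives 6.6 kcal/mol for the methyl member and 4.4 kcal/mol for the cyanomethyl member; between the two lies a gap of 2.2 kcal/mol, the cyanomethyl member being the lower. Going from B3LYP-D3(BJ)/def2-SVP to B3LYP-D3(BJ)/def2-TZVP, the barrier of the methyl member moves by +2.0 kcal/mol, that of the cyanomethyl member by +2.0 kcal/mol: taken as the cyanomethyl member's barrier less the methyl member's, the gap is -2.2 kcal/mol before the change and after, the same to the tenth. For the 52 pairs counted in this class, which 65 reactions make up, a single barrier moves by a median of 2.4 kcal/mol, the gap of a pair by a median of 0.2 kcal/mol, signs left aside; eight of ten gaps stay within 0.4 kcal/mol; counted over the 33 pairs whose gap is called at B3LYP-D3(BJ)/def2-SVP: the same order at B3LYP-D3(BJ)/def2-TZVP in 31, the other order in none, too close to call in 2; this pair is one of those counted. For a further pair of this class, the gap at B3LYP-D3(BJ)/def2-SVP carries over to B3LYP-D3(BJ)/def2-TZVP as it is, within 0.4 kcal/mol in eight cases of ten; a single barrier is another matter: its median move, 2.4 kcal/mol, is at least twice the gap's, 0.2 kcal/mol; these numbers leave aside how near either level comes to the truth. Here the gap moves by 0.0 kcal/mol, which is within the allowance of 0.4 kcal/mol; the order of the two holds, with the cyanomethyl member the lower at B3LYP-D3(BJ)/def2-SVP as at B3LYP-D3(BJ)/def2-TZVP.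

How often such an estimate holds was counted on some computed cases of the class; for further cases it may hold less often.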